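The forecaster could see the structures, the bonds that change, the level and the medium, and it could see no number from the calculation. I start where it started, with the drawn reaction: `N[C:5](=O)[NH:7]C(=O)O[N:8]=[CH2:6]>>N[C:5](=O)[N:8]1OC(=O)[NH:7][CH2:6]1`.

I read the left side. C5 is a carbonyl carbon with an amino group, and it is bonded to N7. N7 carries a hydrogen and a second carbonyl carbon. That second carbon bears an oxygen, and this oxygen is bonded to N8. N8 is double-bonded to C6, a methylene end. On the right, N8, that oxygen, the second carbonyl carbon, N7 and C6 make a five-membered ring, and C5 is bonded to N8. So two bonds form, C6-N7 and N8-C5. One bond breaks, N7-C5. C6-N8 drops to a single bond. At the transition state the reacting atoms C5, N7, C6 and N8 form a ring of four atoms.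

Now the forecast. The forecaster pictured N7 swinging onto C6 while the carbamoyl group moved from N7 to N8. It reasoned that a four-center shift of this kind left no low-energy pericyclic route. It thought that C5 would have to bridge N7 and N8 in a tight arrangement. It argued that the amino group on C5 and a nucleophilic N7 would ease the climb, though it was probably mistaken about N7, which sits between two carbonyl groups and is a poor nucleophile. It judged that stretching the strong N7-C5 bond would outweigh that help. The forecaster expected an exothermic step because a pi bond and a sigma bond would be traded for two new sigma bonds. It reasoned that this would pull the transition state toward the reactant side. It concluded that the reorganization of three bonds would keep the transition state central. It expected both forming bonds to be still long there, with N8-C5 a little shorter than C6-N7.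

I take the height of the climb. Energies are given in electronic energy at ωB97M-V/def2-TZVP//B3LYP-D3(BJ)/def2-SVP in the gas phase, unless something else is named, and a barrier is counted from the minimum at the reactant end of the path. The calculation gives a 60.9 kcal/mol barrier in electronic energy above the minimum at the reactant end of the path at ωB97M-V/def2-TZVP//B3LYP-D3(BJ)/def2-SVP in the gas phase. The blind forecast of 37.0 kcal/mol for the barrier in electronic energy above the minimum at the reactant end of the path at ωB97M-V/def2-TZVP//B3LYP-D3(BJ)/def2-SVP in the gas phase was 23.9 kcal/mol too low. For the whole step there is a reaction energy in electronic energy between the minima at the two ends of the path at ωB97M-V/def2-TZVP//B3LYP-D3(BJ)/def2-SVP in the gas phase that comes to -10.8 kcal/mol.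

I go on to the geometry, one bond at a time. I take C6-N7. The finished ring has a C6-N7 distance of 1.45 Å at the product end of the path. Against that stands a C6-N7 distance of 1.51 Å at the transition state. The forecast of 2.05 Å for C6-N7 was 0.54 Å too long.

Then N8-C5, the new bond to the carbamoyl group. Its end value is an N8-C5 distance of 1.43 Å at the product end of the path. The optimised structure places the bond at an N8-C5 distance of 2.29 Å at the transition state. The forecast of 1.95 Å for N8-C5 was 0.34 Å too short.

The bond that breaks begins at an N7-C5 distance of 1.42 Å at the reactant end of the path and stands at an N7-C5 distance of 1.70 Å at the transition state.

What moves at the top of the path? That structure has a single imaginary frequency of 340i cm-1. N7-C5 makes up 52% of the stretching of the three forming and breaking bonds in the imaginary mode, and N8-C5 makes up 46% of the stretching of the three forming and breaking bonds in the imaginary mode. C6-N7 makes up 2% of the stretching of the three forming and breaking bonds in the imaginary mode.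

Now the electrons. Charges are IAO charges and bond orders are Wiberg bond orders in the IAO basis, at B3LYP-D3(BJ)/def2-SVP. The receiving nitrogen shows -0.07 e on N8 at the reactant end of the path and -0.35 e on N8 at the transition state. The nitrogen giving up the group shows -0.36 e on N7 at the reactant end of the path and -0.23 e on N7 at the transition state.

I count the bonding. The calculation has a bond order of 0.88 for C6-N7, a bond order of 0.24 for N8-C5 and a bond order of 0.61 for N7-C5. The remaining bond on my list has a bond order of 1.10 for C6-N8. Along the path the bonds change in one stage. Along the path C6-N7 changes before N7-C5, and along the path N8-C5 lags behind C6-N7. The step has a synchronicity of 0.62 at the transition state. C6-N7 stands at 90% of its change in bond order at the transition state, and N8-C5 stands at 24% of its change in bond order. N7-C5 stands at 39% of its change in bond order. On average the three forming and breaking bonds stand at 51% of their change in bond order. The blind forecast that the transition state would be central holds: this is a central transition state.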